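`[CH2:9]=[CH:5][O-:2].CCO[C:6]1=[CH:7][C:4](=[O:3])CCC1`

The ketone in the larger partner sits in a six-membered ring. On that ring, C6 carries an ethoxy group and is double-bonded to C7, and C7 is bonded to C4, the ketone carbon with O3. In the small partner, C9 is a methylene end double-bonded to C5, and C5 carries O2 with the negative charge. The drawing gives the step as `[CH2:9]=[CH:5][O-:2].CCO[C:6]1=[CH:7][C:4](=[O:3])CCC1>>CCO[C@:6]1([CH2:9][CH:5]=[O:2])CCC[C:4]([O-:3])=[CH:7]1`.

The step drawn here, read from left to right, is a Michael addition of an enolate or phenolate through carbon.

C9-C6 is the one new bond, and nothing breaks. C6-C7 drops to a single bond and C7-C4 rises to a double bond. C4-O3 drops to a single bond, so the negative charge now stands on O3. C5-O2 rises to a double bond and C9-C5 drops to a single bond, so the new side chain is an aldehyde. C6 now carries the ethoxy oxygen, C7, C9 and a ring methylene, with no hydrogen left on it.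

The forecaster reasoned that the ethoxy oxygen would push electron density into the ring double bond and toward O3. It reasoned that this would blunt the attraction of C6 for the incoming carbon and cost conjugation once C6 turned tetrahedral. The forecaster judged that C6 would be hard to reach because it would become a quaternary centre. The small and basic enolate was thought to help the attack. The forecaster expected a barrier somewhat above that of a simple enone for these reasons. The forecaster assumed that the compact reactant anion would be better solvated than the delocalised product enolate. It concluded that the reaction would run mildly downhill once lost conjugation and solvation were counted.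

Now for the energies: the level is ωB97M-V/def2-TZVP//B3LYP-D3(BJ)/ma-def2-SVP (with p functions on hydrogen) in a conductor-like polarizable continuum model of dimethyl sulfoxide and the energies are given in electronic energy, unless something else is named; a barrier is counted from the separated molecules; the geometries were optimised in that medium too. The calculation places the saddle point at a barrier of 14.8 kcal/mol in electronic energy above the separated molecules at ωB97M-V/def2-TZVP//B3LYP-D3(BJ)/ma-def2-SVP (with p functions on hydrogen) in a conductor-like polarizable continuum model of dimethyl sulfoxide. The blind forecast of 13.0 kcal/mol for the barrier in electronic energy above the separated molecules at ωB97M-V/def2-TZVP//B3LYP-D3(BJ)/ma-def2-SVP (with p functions on hydrogen) in a conductor-like polarizable continuum model of dimethyl sulfoxide lies 1.8 kcal/mol under the calculated value and counts as a hit.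

That figure is the bare electronic one, and a chemist reading it will want the other kinds of energy beside it. The zero-point correction comes in next: going from electronic energy to electronic energy with zero-point energy at B3LYP-D3(BJ)/ma-def2-SVP (with p functions on hydrogen) in a conductor-like polarizable continuum model of dimethyl sulfoxide raises the barrier, counted from the separated molecules, by 1.1 kcal/mol. The same saddle point then stands at a barrier of 15.9 kcal/mol in electronic energy with zero-point energy above the separated molecules at ωB97M-V/def2-TZVP//B3LYP-D3(BJ)/ma-def2-SVP (with p functions on hydrogen) in a conductor-like polarizable continuum model of dimethyl sulfoxide. Enthalpy is the following stop, where going from electronic energy to enthalpy at B3LYP-D3(BJ)/ma-def2-SVP (with p functions on hydrogen) in a conductor-like polarizable continuum model of dimethyl sulfoxide moves the barrier, counted from the separated molecules, by 0.7 kcal/mol, which counts as about the same. On that footing the step has a barrier of 15.4 kcal/mol in enthalpy above the separated molecules at ωB97M-V/def2-TZVP//B3LYP-D3(BJ)/ma-def2-SVP (with p functions on hydrogen) in a conductor-like polarizable continuum model of dimethyl sulfoxide.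

The free energy of activation is the free-energy difference between the saddle point and the separated molecules, the quantity from which a rate is read.

Going from electronic energy to free energy (harmonic, 1 atm) at B3LYP-D3(BJ)/ma-def2-SVP (with p functions on hydrogen) in a conductor-like polarizable continuum model of dimethyl sulfoxide raises the barrier, counted from the separated molecules, by 13.1 kcal/mol. Read that way, the step faces a barrier of 27.9 kcal/mol in free energy (harmonic, 1 atm) above the separated molecules at ωB97M-V/def2-TZVP//B3LYP-D3(BJ)/ma-def2-SVP (with p functions on hydrogen) in a conductor-like polarizable continuum model of dimethyl sulfoxide. The low modes get their own treatment: going from electronic energy to free energy (low modes after Grimme, 1 atm) at B3LYP-D3(BJ)/ma-def2-SVP (with p functions on hydrogen) in a conductor-like polarizable continuum model of dimethyl sulfoxide raises the barrier, counted from the separated molecules, by 13.7 kcal/mol. The step then stands at a barrier of 28.5 kcal/mol in free energy (low modes after Grimme, 1 atm) above the separated molecules at ωB97M-V/def2-TZVP//B3LYP-D3(BJ)/ma-def2-SVP (with p functions on hydrogen) in a conductor-like polarizable continuum model of dimethyl sulfoxide.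

The standard state is the last thing on the list. For the harmonic case, going from electronic energy to free energy (harmonic, 1 M) at B3LYP-D3(BJ)/ma-def2-SVP (with p functions on hydrogen) in a conductor-like polarizable continuum model of dimethyl sulfoxide raises the barrier, counted from the separated molecules, by 11.2 kcal/mol. That leaves a barrier of 26.0 kcal/mol in free energy (harmonic, 1 M) above the separated molecules at ωB97M-V/def2-TZVP//B3LYP-D3(BJ)/ma-def2-SVP (with p functions on hydrogen) in a conductor-like polarizable continuum model of dimethyl sulfoxide. For the low-mode case, going from electronic energy to free energy (low modes after Grimme, 1 M) at B3LYP-D3(BJ)/ma-def2-SVP (with p functions on hydrogen) in a conductor-like polarizable continuum model of dimethyl sulfoxide raises the barrier, counted from the separated molecules, by 11.8 kcal/mol. That leaves a barrier of 26.6 kcal/mol in free energy (low modes after Grimme, 1 M) above the separated molecules at ωB97M-V/def2-TZVP//B3LYP-D3(BJ)/ma-def2-SVP (with p functions on hydrogen) in a conductor-like polarizable continuum model of dimethyl sulfoxide.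

Past the saddle point, the step arrives at its product.

The path ends with a -1.8 kcal/mol reaction energy in electronic energy between the minima at the two ends of the path at ωB97M-V/def2-TZVP//B3LYP-D3(BJ)/ma-def2-SVP (with p functions on hydrogen) in a conductor-like polarizable continuum model of dimethyl sulfoxide. The geometry level gives a 0.8 kcal/mol reaction energy in electronic energy between the minima at the two ends of the path at B3LYP-D3(BJ)/ma-def2-SVP (with p functions on hydrogen) in a conductor-like polarizable continuum model of dimethyl sulfoxide. The step also has a -8.6 kcal/mol reaction energy in electronic energy between the separate, relaxed molecules of the two sides at ωB97M-V/def2-TZVP//B3LYP-D3(BJ)/ma-def2-SVP (with p functions on hydrogen) in a conductor-like polarizable continuum model of dimethyl sulfoxide. The blind forecast of -4.0 kcal/mol for the reaction energy in electronic energy between the separate, relaxed molecules of the two sides at ωB97M-V/def2-TZVP//B3LYP-D3(BJ)/ma-def2-SVP (with p functions on hydrogen) in a conductor-like polarizable continuum model of dimethyl sulfoxide lies 4.6 kcal/mol over the calculated value.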